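`[O-][n+]1onc(Oc2ccccc2[CH:3]=[O:2])c1-c1ccccc1.[RuH:5]<-1<-2<-3<-4<-56(<-[NH:4](CC[O]6)C)<-[c]6(C)[cH]1[c]5([cH]2[c]3(C)[cH]64)C`

The organic partner is an aromatic aldehyde: its formyl group, C3 and O2, is bound to a benzene ring, and the adjacent ring carbon bears an ether oxygen linked to a furoxan ring that carries a phenyl group. This aldehyde meets a ruthenium hydride amine complex, and the drawing takes it to the benzyl alcohol: `[O-][n+]1onc(Oc2ccccc2[CH:3]=[O:2])c1-c1ccccc1.[RuH:5]<-1<-2<-3<-4<-56(<-[NH:4](CC[O]6)C)<-[c]6(C)[cH]1[c]5([cH]2[c]3(C)[cH]64)C>>[O-][n+]1onc(Oc2ccccc2[CH2:3][OH:2])c1-c1ccccc1.[Ru:5]<-1<-2<-3<-4<-56(<-[cH]7[c]5([cH]4[c]3([cH]2[c]17C)C)C)[N:4](C)CC[O]6`. Both energies and geometries were produced by OrbMol v2, a neural network potential. The ligands of Ru5 at the start include mesitylene and an amino alkoxide. Ru5 also holds the hydride H5, and N4, the amine nitrogen of the chelate, holds the proton H4. The change drawn is a transfer of two hydrogens, one from ruthenium and one from nitrogen, to a carbonyl group. By the drawing, C3-H5 and O2-H4 form while Ru5-H5 and N4-H4 break.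

The drawing leaves several questions open. Do the partners stay together at either end? How far has each hydrogen travelled at the transition state, and do both travel in one event? What does the step cost?

In the first minimum H5 sits on Ru5 and H4 on N4. The two drawn molecules make up a single complex at the start and at the end. Bond lengths at the start and the end are left out, as too few were checked. C3-H5 measures 1.23 Å in the transition state, and Ru5-H5 reads 1.93 Å in the transition structure. At the transition state N4-H4 reads 1.10 Å, and at the saddle point O2-H4 is 1.47 Å. O2-C3 is 1.31 Å in the transition structure, and Ru5-N4 measures 2.12 Å at the saddle point. The angle Ru5-H5-C3 is 148° in the transition state, and at the saddle point the angle N4-H4-O2 comes to 168°. At the transition state the hydride lies nearer to carbon than to the metal but still bridges both, and the proton is on the move. A stop on the way, at an ion pair in which only the hydride has moved, is not ruled out by this method, and it would mean a second saddle point. In the second minimum the aldehyde has become a benzyl alcohol, and N4 is an amido nitrogen on Ru5.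

OrbMol v2 approximates ωB97M-V/def2-TZVPD; a small network taught at this level on similar steps corrected its electronic energies. The electronic energies hold no zero-point energy, and a hydrogen moves in this step. The measure is gas-phase electronic energy, from the starting form. The step takes a climb of 9.0 kcal/mol to the saddle point. The start is one located arrangement of the partners, in one conformer, which need not be the lowest. The step ends 3.2 kcal/mol below its start, and the profile gives 12.2 kcal/mol for the reverse step. The remaining steps of the cycle were left out.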